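Begin with the two reactions as drawn: `FC(F)(F)c1ccc(/[CH:2]=[CH:1]/[CH2:8][SiH3:9])cc1>>FC(F)(F)c1ccc([C@@H:2]([CH:1]=[CH2:8])[SiH3:9])cc1` and `O=C(C(F)(F)F)/[CH:2]=[CH:1]/[CH2:8][SiH3:9]>>O=C(C(F)(F)F)[C@@H:2]([CH:1]=[CH2:8])[SiH3:9]`. In both, a silyl group sits on the methylene carbon C8, C8 is joined to C1, and C1 is double-bonded to C2. The group on C2 is the one thing that differs. In the first reaction it is a 4-(trifluoromethyl)phenyl ring, and in the second it is trifluoroacetyl, a carbonyl carbon carrying a trifluoromethyl group.

The silyl group moves from one end of this three-carbon chain to the other in a single drawn step. Si9-C2 forms and Si9-C8 breaks, while C8-C1 rises to a double bond and C1-C2 drops to a single bond. The varied group stands on C2, the atom that gains a bond, and it stays there in the product.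

The first question is what the exchange of that one group does to the barrier. Unless something else is named, an energy here is an electronic energy at ωB97M-V/def2-TZVP on geometries from B3LYP-D3(BJ)/def2-SVP in the gas phase, and a barrier is counted from the reactant at its lowest located minimum. In the calculation, from the 4-(trifluoromethyl)phenyl member to the trifluoroacetyl member the barrier in electronic energy above the reactant at its lowest located minimum at ωB97M-V/def2-TZVP//B3LYP-D3(BJ)/def2-SVP in the gas phase goes down by 6.7 kcal/mol, from 46.8 kcal/mol to 40.1 kcal/mol.

The next question is what each transition state looks like. Two bonds at Si9 are changing, and each has to be examined in both members. Bond orders are Wiberg bond orders in the IAO basis, at B3LYP-D3(BJ)/def2-SVP. The optimised structures carry Si9-C2 at 2.35 Å and Si9-C8 at 2.43 Å at the transition state of the 4-(trifluoromethyl)phenyl member, and Si9-C2 at 2.36 Å and Si9-C8 at 2.49 Å at the transition state of the trifluoroacetyl member.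

The group stands on C2. The bond to ask about next is therefore the one arriving at that atom, Si9-C2, and with it the overall progress of the two bonds. The two members are about the same in the Si9-C2 distance, the mean share of their change in bond order that the two forming and breaking bonds have made and the synchronicity, all at the transition state.

What about the other end of the chain, where Si9 is leaving C8? Si9-C8 at the transition state of the 4-(trifluoromethyl)phenyl member, 2.43 Å, is shorter than that bond at the transition state of the trifluoroacetyl member, 2.49 Å.

Within each single member, which of the two bonds at Si9 has come the greater way? At the transition state of the 4-(trifluoromethyl)phenyl member, Si9-C8 is further along than Si9-C2, and at the transition state of the trifluoroacetyl member, Si9-C8 is further along than Si9-C2.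

Where on the path do the two saddle points stand? The transition state is central in both members.

Where does the step end, once the silyl group has arrived on C2 and the new terminal double bond stands between C1 and C8? For the step as a whole, the reaction energy in electronic energy between the separate, relaxed molecules of the two sides at ωB97M-V/def2-TZVP//B3LYP-D3(BJ)/def2-SVP in the gas phase for the 4-(trifluoromethyl)phenyl member, 4.5 kcal/mol, and that for the trifluoroacetyl member, 4.0 kcal/mol, are about the same.

Does the barrier go along with the Si9-C8 distance at the transition state?

In this pair the lower barrier in electronic energy above the reactant at its lowest located minimum at ωB97M-V/def2-TZVP//B3LYP-D3(BJ)/def2-SVP in the gas phase goes with the longer Si9-C8 distance at the transition state.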